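`[CH:9]#[N+:6][CH2-:2].C[C:5]#[C:7]C1CCCC1`

Let us begin with what stands on the board. In the alkyne, C5 carries a methyl group and C7 carries a cyclopentyl ring. In the other molecule, C9 bears one hydrogen, C2 is a methylene end with the formal negative charge, and N6 stands between them with the formal positive charge. The step as drawn is `[CH:9]#[N+:6][CH2-:2].C[C:5]#[C:7]C1CCCC1>>C[C:5]1=[C:7](C2CCCC2)[CH2:2][N:6]=[CH:9]1`. Two new bonds form, C9-C5 and C2-C7, so a five-membered ring closes, and it holds C5, C7, C2, N6 and C9.

As drawn, from left to right, this step is a 1,3-dipolar cycloaddition of a nitrile ylide to an alkyne.

The saddle point of this step and the minima on both sides were optimised at B3LYP-D3(BJ)/def2-SVP, and every other level we discuss is a single point on those geometries. What does going to each of those levels do to the barrier? How high is the barrier at each one? And what becomes of the reaction energy? Energies are given in electronic energy at B3LYP-D3(BJ)/def2-SVP in the gas phase and a barrier is counted from the separated molecules, unless something else is named.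

We take the levels in the order their names suggest, beginning with the pair built on one basis set. For the first of that pair, with B3LYP-D3(BJ)/def2-SVP as the reference, B3LYP/6-31G(d)//B3LYP-D3(BJ)/def2-SVP gives a barrier, counted from the separated molecules, that is 5.3 kcal/mol higher, in electronic energy in the gas phase. For the second, with B3LYP-D3(BJ)/def2-SVP as the reference, B3LYP-D3(BJ)/6-31G(d)//B3LYP-D3(BJ)/def2-SVP gives a barrier, counted from the separated molecules, that is 1.7 kcal/mol lower, in electronic energy in the gas phase. Now we turn to another functional by name, and with B3LYP-D3(BJ)/def2-SVP as the reference, ωB97M-V/def2-TZVP//B3LYP-D3(BJ)/def2-SVP gives a barrier, counted from the separated molecules, that is 2.3 kcal/mol higher, in electronic energy in the gas phase. Two levels of one family remain, taken one basis set after the other. For the first of them, with B3LYP-D3(BJ)/def2-SVP as the reference, ωB97X-D/6-311+G(d,p)//B3LYP-D3(BJ)/def2-SVP gives a barrier, counted from the separated molecules, that is 2.8 kcal/mol higher, in electronic energy in the gas phase. For the second, with B3LYP-D3(BJ)/def2-SVP as the reference, ωB97X-D/def2-SVP//B3LYP-D3(BJ)/def2-SVP gives a barrier, counted from the separated molecules, that is 2.4 kcal/mol higher, in electronic energy in the gas phase.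

Now we write up the barriers themselves, in that same order of levels, with the geometry's own level in front. In the calculation, the barrier in electronic energy above the separated molecules in the gas phase, always with the saddle point and the minima on both sides as optimised at B3LYP-D3(BJ)/def2-SVP, comes to 9.5 kcal/mol at B3LYP-D3(BJ)/def2-SVP, 14.8 kcal/mol at B3LYP/6-31G(d), 7.8 kcal/mol at B3LYP-D3(BJ)/6-31G(d), 11.8 kcal/mol at ωB97M-V/def2-TZVP, 12.3 kcal/mol at ωB97X-D/6-311+G(d,p) and 11.9 kcal/mol at ωB97X-D/def2-SVP.

The reaction energies go on the board in the same order, again with the geometry's own level in front. The calculation gives a reaction energy of -89.8 kcal/mol at B3LYP-D3(BJ)/def2-SVP in the gas phase, in electronic energy, between the separate, relaxed molecules of the two sides, and next to it stands a reaction energy of -86.8 kcal/mol at B3LYP/6-31G(d)//B3LYP-D3(BJ)/def2-SVP in the gas phase, in electronic energy, between the separate, relaxed molecules of the two sides. Then we write down a reaction energy of -93.6 kcal/mol at B3LYP-D3(BJ)/6-31G(d)//B3LYP-D3(BJ)/def2-SVP in the gas phase, in electronic energy, between the separate, relaxed molecules of the two sides, and beside it a reaction energy of -93.0 kcal/mol at ωB97M-V/def2-TZVP//B3LYP-D3(BJ)/def2-SVP in the gas phase, in electronic energy, between the separate, relaxed molecules of the two sides. The remaining pair is a reaction energy of -94.7 kcal/mol at ωB97X-D/6-311+G(d,p)//B3LYP-D3(BJ)/def2-SVP in the gas phase, in electronic energy, between the separate, relaxed molecules of the two sides and a reaction energy of -97.7 kcal/mol at ωB97X-D/def2-SVP//B3LYP-D3(BJ)/def2-SVP in the gas phase, in electronic energy, between the separate, relaxed molecules of the two sides.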